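On seeing `C[C:10](C)=[CH:4]CC#N.C[C:2](=[O:3])[O:5][OH:8]>>C[C:10]1(C)[C@@H:4](CC#N)[O:8]1.C[C:2]([OH:3])=[O:5]` the forecaster thought that the two methyl groups on C10 should make the double bond a good nucleophile toward the peroxide oxygen O8.

The step drawn here, read from left to right, is an epoxidation of an alkene by a peracid (the Prilezhaev reaction).

Partner A is `C[C:10](C)=[CH:4]CC#N`, which bears C4 and C10, and partner B is `C[C:2](=[O:3])[O:5][OH:8]`, which bears C2, O3, O5, H8 and O8.

Take the drawing from left to right. C10 and C4 share the double bond, C10 carries two methyl groups, and C4 carries one hydrogen and a methylene bearing the cyano group. In the peracid, O8 holds H8 and is tied through O5 to the carbonyl carbon C2, whose double bond goes to O3. On the product side C10-O8 and C4-O8 form, and O8-O5 breaks. The new ring holds C10, C4 and O8. O8-H8 breaks and H8-O3 forms, so the acid that leaves carries its proton on O3. C10-C4 and C2-O3 drop to single bonds and O5-C2 rises to a double bond.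

The forecaster reasoned that the cyano group beyond the methylene should pull only weakly on the double bond and nudge the barrier slightly upward. The forecaster assumed that the polarity of the transition state would get no strong stabilisation without a solvent. From these effects the forecaster inferred a single value for the barrier above the complex of the partners. For the geometry the forecaster pictured the proton transfer trailing the oxygen transfer. It expected O8-H8 to stay almost intact and slightly elongated, with H8-O3 still a long contact. The forecaster reasoned that an electron-rich alkene and an exothermic step should place the transition state early on the path.

A synthetic chemist wants three things from the calculation: the shape of the saddle point, the height of the climb, and how far each bond has gone. The shape comes first. The calculation locates a saddle point with a single imaginary frequency of 412i cm-1. Start with the proton and the oxygen that will receive it. The optimised structure has H8-O3 at 1.60 Å at the transition state. The forecast of 1.70 Å for H8-O3 is 0.10 Å longer than the calculated value and counts as a hit. The bond that H8 must leave shows O8-H8 at 0.99 Å at the reactant end of the path, and the saddle point has O8-H8 at 1.01 Å at the transition state. The forecast of 1.00 Å for O8-H8 is 0.01 Å shorter than the calculated value and counts as a hit.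

Next the heavy atoms. The peroxide link shows O8-O5 at 1.43 Å at the reactant end of the path and O8-O5 at 1.84 Å at the transition state. Around the oxygen that is being handed over, C4-O8 at the transition state, 2.01 Å, is shorter than C10-O8, 2.18 Å. For comparison, the finished ring has C10-O8 at 1.45 Å at the product end of the path and C4-O8 at 1.42 Å.

Lengths say where the atoms stand, and the next question is what it costs to get them there. For the energies, unless the sentence names something else, read every energy as free energy (harmonic, 1 M) at PBE0-D3(BJ)/def2-SVP on geometries from B3LYP-D3(BJ)/def2-SVP in the gas phase and every barrier as measured from the complex of the two partners. Begin with the two partners pulled into their saddle-point shapes. The electronic distortion energy of partner B at B3LYP-D3(BJ)/def2-SVP in the gas phase, 27.3 kcal/mol, is larger than that of partner A, 1.5 kcal/mol. Set against that stands an electronic interaction energy of -19.6 kcal/mol between the two distorted partners at the transition state at B3LYP-D3(BJ)/def2-SVP in the gas phase. The step as a whole comes to a reaction energy of -58.0 kcal/mol between the minima at the two ends of the path, in free energy (harmonic, 1 M) at PBE0-D3(BJ)/def2-SVP//B3LYP-D3(BJ)/def2-SVP in the gas phase.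

The barrier above the complex is the number a chemist wants, so it is worth seeing it at several levels. One set of structures, the saddle point and the minima on both sides as optimised at B3LYP-D3(BJ)/def2-SVP, gives a barrier in free energy (harmonic, 1 M) above the complex of the two partners in the gas phase of 17.4 kcal/mol at B3LYP-D3(BJ)/def2-SVP, 16.2 kcal/mol at B3LYP-D3(BJ)/def2-TZVP, 19.7 kcal/mol at PBE0-D3(BJ)/def2-TZVP, 25.6 kcal/mol at ωB97X-D/def2-TZVP and 20.5 kcal/mol at PBE0-D3(BJ)/def2-SVP. The blind forecast of 18.0 kcal/mol for the barrier in free energy (harmonic, 1 M) above the complex of the two partners at PBE0-D3(BJ)/def2-SVP//B3LYP-D3(BJ)/def2-SVP in the gas phase lies 2.5 kcal/mol under the calculated value.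

That leaves the question of how far the bonds have come at the saddle point. Charges are IAO charges and bond orders are Wiberg bond orders in the IAO basis, at B3LYP-D3(BJ)/def2-SVP. What moves as the structure crosses the saddle point? In that motion, of the stretching of the several forming and breaking bonds in the imaginary mode, C4-O8 makes up 36%, and of the stretching of the several forming and breaking bonds in the imaginary mode, O8-O5 makes up 34%. For the oxygen transfer, O8-O5 stands at 47% of its change in bond order at the transition state, and C4-O8 stands at 36% of its change in bond order. C10-O8 stands at 26% of its change in bond order. On the proton side, H8-O3 stands at 15% of its change in bond order, and O8-H8 stands at 11% of its change in bond order. For the sequence, along the path O8-O5 changes before H8-O3, and along the path H8-O3 and O8-H8 change together. Along the path the bonds change in one stage. The several forming and breaking bonds have made 27% of their change in bond order on average at the transition state. The blind forecast that the transition state would be early holds: the transition state is early.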